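How high is the barrier of this hydrogen shift, when one saddle point can be quoted as several numbers?

Let us begin with the drawing. The reactant `C=C/[CH:8]=[CH:6]\[CH:5]=[CH:1]/[CH2:4]COC` is an open chain. Its saturated carbon C4 carries H4 and a methoxymethyl group, and next to it stands C1, double-bonded to C5. At the far end of the chain, C8 is double-bonded to C6 and carries a vinyl group. In the product `C=C[CH2:8]/[CH:6]=[CH:5]\[CH:1]=[CH:4]\COC`, H4 has moved from C4 to C8. So the H4-C8 bond forms and the H4-C4 bond breaks. C4-C1 and C5-C6 rise to double bonds, while C1-C5 and C6-C8 drop to single bonds.

The forecaster reasoned that the step would trade a conjugated triene for a diene and an isolated alkene. That loss of conjugation should make the step uphill. For the barrier, the forecaster reasoned from the parent hydrogen shift in an acyclic diene. It expected the vinyl on C8 to help delocalise radical-like character at the termini. It also expected the ether-bearing carbon C4 to be somewhat activated. The forecaster concluded that the barrier should lie somewhat below the parent value.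

Now to the calculation. The level is ωB97M-V/def2-TZVP//B3LYP-D3(BJ)/def2-SVP in the gas phase and the energies are given in electronic energy, unless something else is named; a barrier is counted from the reactant at its lowest located minimum. For this shift the calculation gives a 40.6 kcal/mol barrier in electronic energy above the reactant at its lowest located minimum at ωB97M-V/def2-TZVP//B3LYP-D3(BJ)/def2-SVP in the gas phase. The blind forecast of 33.0 kcal/mol for the barrier in electronic energy above the reactant at its lowest located minimum at ωB97M-V/def2-TZVP//B3LYP-D3(BJ)/def2-SVP in the gas phase came out 7.6 kcal/mol too low. Between the two sides lies a 2.4 kcal/mol reaction energy in electronic energy between the separate, relaxed molecules of the two sides at ωB97M-V/def2-TZVP//B3LYP-D3(BJ)/def2-SVP in the gas phase. The blind forecast of 4.0 kcal/mol for the reaction energy in electronic energy between the separate, relaxed molecules of the two sides at ωB97M-V/def2-TZVP//B3LYP-D3(BJ)/def2-SVP in the gas phase came out 1.6 kcal/mol too high, which counts as a hit.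

Next we go through the kinds of energy for the same saddle point. With zero-point energy included, the climb stands as a 37.2 kcal/mol barrier in electronic energy with zero-point energy above the reactant at its lowest located minimum at ωB97M-V/def2-TZVP//B3LYP-D3(BJ)/def2-SVP in the gas phase. Enthalpy comes next, as a 36.5 kcal/mol barrier in enthalpy above the reactant at its lowest located minimum at ωB97M-V/def2-TZVP//B3LYP-D3(BJ)/def2-SVP in the gas phase. Free energy then appears as a 39.3 kcal/mol barrier in free energy (harmonic, 1 atm) above the reactant at its lowest located minimum at ωB97M-V/def2-TZVP//B3LYP-D3(BJ)/def2-SVP in the gas phase.

The treatment of low modes after Grimme places each vibration's entropy between that of a harmonic oscillator and that of a free rotor, the softer the vibration the closer to the rotor, while zero-point energy and enthalpy stay harmonic. With that treatment the calculation has a 38.4 kcal/mol barrier in free energy (low modes after Grimme, 1 atm) above the reactant at its lowest located minimum at ωB97M-V/def2-TZVP//B3LYP-D3(BJ)/def2-SVP in the gas phase. On the other standard state we find a 39.3 kcal/mol barrier in free energy (harmonic, 1 M) above the reactant at its lowest located minimum at ωB97M-V/def2-TZVP//B3LYP-D3(BJ)/def2-SVP in the gas phase. The low-mode treatment there comes to a 38.4 kcal/mol barrier in free energy (low modes after Grimme, 1 M) above the reactant at its lowest located minimum at ωB97M-V/def2-TZVP//B3LYP-D3(BJ)/def2-SVP in the gas phase.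

Now keep the geometries and change the level: the barrier in electronic energy above the reactant at its lowest located minimum in the gas phase, always with the saddle point and the minima on both sides as optimised at B3LYP-D3(BJ)/def2-SVP, comes to 38.3 kcal/mol at B3LYP-D3(BJ)/def2-SVP, 39.6 kcal/mol at B3LYP-D3(BJ)/6-31G(d), 36.0 kcal/mol at PBE0-D3(BJ)/def2-SVP, 41.1 kcal/mol at ωB97X-D/def2-TZVP and 40.6 kcal/mol at ωB97M-V/def2-TZVP. Each of these can be set against the level of the geometry. Going from B3LYP-D3(BJ)/def2-SVP to B3LYP-D3(BJ)/6-31G(d)//B3LYP-D3(BJ)/def2-SVP, in electronic energy in the gas phase, raises the barrier, counted from the reactant at its lowest located minimum, by 1.4 kcal/mol. Going from B3LYP-D3(BJ)/def2-SVP to PBE0-D3(BJ)/def2-SVP//B3LYP-D3(BJ)/def2-SVP, in electronic energy in the gas phase, lowers the barrier, counted from the reactant at its lowest located minimum, by 2.3 kcal/mol. Going from B3LYP-D3(BJ)/def2-SVP to ωB97X-D/def2-TZVP//B3LYP-D3(BJ)/def2-SVP, in electronic energy in the gas phase, raises the barrier, counted from the reactant at its lowest located minimum, by 2.8 kcal/mol.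

The surrounding medium is the last question. Going from the gas phase to a conductor-like polarizable continuum model of acetonitrile at B3LYP-D3(BJ)/def2-SVP, in electronic energy, raises the barrier, counted from the reactant at its lowest located minimum, by 1.1 kcal/mol. With the second model of that solvent, going from the gas phase to the SMD (solvation model based on density) continuum model of acetonitrile at B3LYP-D3(BJ)/def2-SVP, in electronic energy, raises the barrier, counted from the reactant at its lowest located minimum, by 1.3 kcal/mol. Turning to the other solvent, going from the gas phase to a conductor-like polarizable continuum model of toluene at B3LYP-D3(BJ)/def2-SVP, in electronic energy, moves the barrier, counted from the reactant at its lowest located minimum, by 0.6 kcal/mol, which counts as about the same. Its second model completes the answer: going from the gas phase to the SMD (solvation model based on density) continuum model of toluene at B3LYP-D3(BJ)/def2-SVP, in electronic energy, moves the barrier, counted from the reactant at its lowest located minimum, by 0.7 kcal/mol, which counts as about the same.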